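The forecaster thought first of the ring that this step would have to disrupt. The step as drawn runs `CN(C)C(=O)[c:13]1[cH:6][cH:1][cH:3][c:4]([O:8][CH2:7][CH:12]=[CH2:10])[cH:9]1>>CN(C)C(=O)[C:13]1=[CH:6][CH:1]=[CH:3][C:4](=[O:8])[C@H:9]1[CH2:10][CH:12]=[CH2:7]`.

As drawn, from left to right, this step is a Claisen-type [3,3]-sigmatropic rearrangement of an allyl vinyl or allyl aryl ether, sulfide or amine.

What changes in the drawing? On the left, O8 links the ring carbon C4 to the allyl chain through C7, and C12 and C10 complete that chain. C9 is the ring carbon between C4 and C13, and C13 carries the dimethylamide group. Across the arrow, C9-C10 forms and O8-C7 breaks. C4-O8 rises to a double bond, C7-C12 rises to a double bond, and C12-C10 drops to a single bond. C9 now bears the allyl chain as well as its hydrogen.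

How high should the barrier be? The forecaster reasoned that disrupting the ring should make the barrier higher than in a simple aliphatic allyl vinyl ether. The forecaster argued that an electron-withdrawing dimethylamide group should raise the barrier a little above that of an unsubstituted allyl phenyl ether.

What should the saddle point look like? The forecaster expected the carbon-oxygen bond to be stretched substantially but not fully broken. The forecaster expected the carbon-carbon bond to be fairly long, since bond formation should trail bond breaking. The forecaster pictured a central transition state with both partial bonds well developed.

What does the calculation give for the height? What follows is electronic energy at ωB97M-V/def2-TZVP on geometries from B3LYP-D3(BJ)/def2-SVP in the gas phase, with each barrier counted from the reactant at its lowest located minimum, wherever nothing else is named. The climb from the ether comes out as a 37.7 kcal/mol barrier at ωB97M-V/def2-TZVP//B3LYP-D3(BJ)/def2-SVP in the gas phase, in electronic energy, above the reactant at its lowest located minimum. The blind forecast of 34.0 kcal/mol for the barrier in electronic energy above the reactant at its lowest located minimum at ωB97M-V/def2-TZVP//B3LYP-D3(BJ)/def2-SVP in the gas phase turned out 3.7 kcal/mol too low. For the step as a whole, the computed value is a 6.9 kcal/mol reaction energy at ωB97M-V/def2-TZVP//B3LYP-D3(BJ)/def2-SVP in the gas phase, in electronic energy, between the reactant and the product, each at its lowest located minimum.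

How long are the two bonds at the saddle point? The dienone-forming contact ends with a C9-C10 distance of 1.58 Å at the product end of the path. The optimised saddle point has a C9-C10 distance of 2.21 Å at the transition state. The forecast of 2.20 Å for C9-C10 turned out 0.01 Å too short, which counts as a hit. The carbon-oxygen bond starts with an O8-C7 distance of 1.42 Å at the reactant end of the path and reaches an O8-C7 distance of 2.15 Å at the transition state. The forecast of 1.95 Å for O8-C7 turned out 0.20 Å too short.

What do the atoms and the other bonds of the array do meanwhile? Charges are IAO charges and bond orders are Wiberg bond orders in the IAO basis, at B3LYP-D3(BJ)/def2-SVP. O8 carries a charge of -0.33 e on O8 at the reactant end of the path and a charge of -0.45 e on O8 at the transition state. C7 carries a charge of -0.04 e on C7 at the reactant end of the path and a charge of -0.15 e on C7 at the transition state. The oxygen and the allyl chain show a bond order of 1.45 for C4-O8, a bond order of 1.52 for C7-C12 and a bond order of 1.42 for C12-C10. Inside the ring, the computed structure has a bond order of 1.18 for C9-C4 and a bond order of 1.24 for C13-C9.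

How far have the two changing bonds come? The saddle point carries a bond order of 0.35 for C9-C10 and a bond order of 0.28 for O8-C7. C9-C10 has covered 38% of the way to its product bond order, and O8-C7 has covered 70% of the way to its product bond order. At the transition state, O8-C7 is further along than C9-C10. The two forming and breaking bonds have made 54% of their change in bond order on average at the transition state. The blind forecast that the transition state would be central holds: the saddle point is central.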